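A: In `CC[C:5]1=[C:2](Cl)[CH2:6][N:3]=[N:7][CH2:1]1>>CC[C:5]([C:2](Cl)=[CH2:6])=[CH2:1].[N:3]#[N:7]`, C5 carries an ethyl group and C2 a chlorine atom, and these two carbons share the ring double bond. C6 is a methylene carbon bonded to C2 and N3, and C1 is a methylene carbon bonded to C5 and N7.

B: Which bonds change?

A: C6-N3 breaks and C1-N7 breaks. C6-C2 rises to a double bond, C5-C1 rises to a double bond, C2-C5 drops to a single bond, and N7-N3 rises to a triple bond.

A: The step drawn here, read from left to right, is a retro-Diels-Alder loss of dinitrogen from a 3,6-dihydropyridazine to a diene.

B: Where do the structures come from?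

A: The saddle point and the minima on both sides were optimised at B3LYP-D3(BJ)/def2-SVP in gas phase. Every other level here is a single point on those geometries.

B: Then two questions are open. How high is the barrier, and how far does the number differ from level to level?

A: Energies are given in electronic energy at B3LYP-D3(BJ)/def2-SVP in the gas phase, unless something else is named, and a barrier is counted from the reactant at its lowest located minimum. The calculation gives the step an 11.4 kcal/mol barrier in electronic energy above the reactant at its lowest located minimum at B3LYP-D3(BJ)/def2-SVP in the gas phase. Beside it stands a reaction energy of -29.1 kcal/mol in electronic energy between the separate, relaxed molecules of the two sides at B3LYP-D3(BJ)/def2-SVP in the gas phase.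

B: And at B3LYP/def2-SVP?

A: Here the step has an 11.5 kcal/mol barrier in electronic energy above the reactant at its lowest located minimum at B3LYP/def2-SVP//B3LYP-D3(BJ)/def2-SVP in the gas phase. With it comes a reaction energy of -33.1 kcal/mol in electronic energy between the separate, relaxed molecules of the two sides at B3LYP/def2-SVP//B3LYP-D3(BJ)/def2-SVP in the gas phase. Going from B3LYP-D3(BJ)/def2-SVP to B3LYP/def2-SVP//B3LYP-D3(BJ)/def2-SVP, in electronic energy in the gas phase, moves the barrier, counted from the reactant at its lowest located minimum, by 0.0 kcal/mol, which counts as about the same.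

B: Now another basis set: B3LYP-D3(BJ)/def2-TZVP.

A: The step now shows a 9.8 kcal/mol barrier in electronic energy above the reactant at its lowest located minimum at B3LYP-D3(BJ)/def2-TZVP//B3LYP-D3(BJ)/def2-SVP in the gas phase. Alongside stands a reaction energy of -35.1 kcal/mol in electronic energy between the separate, relaxed molecules of the two sides at B3LYP-D3(BJ)/def2-TZVP//B3LYP-D3(BJ)/def2-SVP in the gas phase.

B: And the shift?

A: Going from B3LYP-D3(BJ)/def2-SVP to B3LYP-D3(BJ)/def2-TZVP//B3LYP-D3(BJ)/def2-SVP, in electronic energy in the gas phase, lowers the barrier, counted from the reactant at its lowest located minimum, by 1.6 kcal/mol.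

B: Then another functional, M06-2X/6-311+G(d,p).

A: That single point brings a 13.2 kcal/mol barrier in electronic energy above the reactant at its lowest located minimum at M06-2X/6-311+G(d,p)//B3LYP-D3(BJ)/def2-SVP in the gas phase. Beside it comes a reaction energy of -34.7 kcal/mol in electronic energy between the separate, relaxed molecules of the two sides at M06-2X/6-311+G(d,p)//B3LYP-D3(BJ)/def2-SVP in the gas phase. Going from B3LYP-D3(BJ)/def2-SVP to M06-2X/6-311+G(d,p)//B3LYP-D3(BJ)/def2-SVP, in electronic energy in the gas phase, raises the barrier, counted from the reactant at its lowest located minimum, by 1.8 kcal/mol.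

B: What about ωB97X-D/def2-SVP?

A: For the step we have a 17.3 kcal/mol barrier in electronic energy above the reactant at its lowest located minimum at ωB97X-D/def2-SVP//B3LYP-D3(BJ)/def2-SVP in the gas phase. With it stands a reaction energy of -26.9 kcal/mol in electronic energy between the separate, relaxed molecules of the two sides at ωB97X-D/def2-SVP//B3LYP-D3(BJ)/def2-SVP in the gas phase. Going from B3LYP-D3(BJ)/def2-SVP to ωB97X-D/def2-SVP//B3LYP-D3(BJ)/def2-SVP, in electronic energy in the gas phase, raises the barrier, counted from the reactant at its lowest located minimum, by 5.9 kcal/mol.

B: And the last one, ωB97X-D/def2-TZVP?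

A: The step has a 15.5 kcal/mol barrier in electronic energy above the reactant at its lowest located minimum at ωB97X-D/def2-TZVP//B3LYP-D3(BJ)/def2-SVP in the gas phase. Alongside comes a reaction energy of -32.9 kcal/mol in electronic energy between the separate, relaxed molecules of the two sides at ωB97X-D/def2-TZVP//B3LYP-D3(BJ)/def2-SVP in the gas phase. Going from B3LYP-D3(BJ)/def2-SVP to ωB97X-D/def2-TZVP//B3LYP-D3(BJ)/def2-SVP, in electronic energy in the gas phase, raises the barrier, counted from the reactant at its lowest located minimum, by 4.0 kcal/mol.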